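Let's begin at the reactant end of the path, where you have two separate molecules on the board. Here is the step as drawn: `[CH2:5]=[N+:2]=[N-:7].Fc1cc(F)cc(C[C:6]#[CH:1])c1>>Fc1cc(F)cc(C[C:6]2=[CH:1][N:7]=[N:2][CH2:5]2)c1`.

Take the left-hand partner, `[CH2:5]=[N+:2]=[N-:7]`. You see a chain of three atoms: C5 carries two hydrogens, N2 in the middle bears a formal plus charge, and N7 at the other end bears a formal minus charge. Now take the right-hand partner, `Fc1cc(F)cc(C[C:6]#[CH:1])c1`. Its triple bond C6-C1 stands at the end of the molecule: C1 carries one hydrogen, and C6 is joined through a methylene group to a benzene ring with two fluorine atoms.

As drawn, from left to right, this step is a 1,3-dipolar cycloaddition of a diazo compound to an alkyne.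

Now read the right-hand side, `Fc1cc(F)cc(C[C:6]2=[CH:1][N:7]=[N:2][CH2:5]2)c1`. The drawn product carries a ring of five atoms. Go round it and you meet C5, C6, C1, N7 and N2. Two bonds form to close it, C5-C6 and N7-C1. Note the pairing: the carbon end of the chain joins C6, the carbon that bears the side chain, and the nitrogen end joins C1, the carbon that bears the hydrogen. The drawing shows you this as well: C5-N2 drops to a single bond, and C6-C1 drops from a triple to a double bond.

Now for the walk along the path, and a word on conventions: unless something else is named, an energy here is an electronic energy at B3LYP-D3(BJ)/def2-SVP in the gas phase, and a barrier is counted from the complex of the two partners. For the bonds, the bond orders are of Wiberg's kind, in the IAO basis.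

Keep your eye on the pairs C5 and C6, N7 and C1. How far apart do they stand near the start of the stretch? Once 2% of the stretch of the path in which the bonds change lies behind, the electronic energy at B3LYP-D3(BJ)/def2-SVP in the gas phase has come to 9.8 kcal/mol above the complex of the two partners; C5-C6 measures 2.62 Å (bond order 0.07), N7-C1 measures 2.60 Å (0.06).

Now the top of the climb. How high is it? The climb comes out as a barrier of 18.1 kcal/mol above the complex of the two partners, in electronic energy at B3LYP-D3(BJ)/def2-SVP in the gas phase. Beside it the calculation also offers a barrier of 20.4 kcal/mol above the complex of the two partners, in electronic energy at ωB97M-V/def2-TZVP//B3LYP-D3(BJ)/def2-SVP in the gas phase.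

And where on the way does the transition state lie? The transition state comes at 31% of the stretch of the path in which the bonds change. How far have the bond changes come there? Judged by how far the bond changes have come at the transition state, 27% on average (under 40% early, over 60% late), the transition state is early; the per cent of the stretch says where it lies on the way, which is another measure. The path runs in one stage.

Now turn to C5-C6 and N7-C1 again, on the other side of the transition state. What do these two bonds look like near the close of the stretch? Once 98% of the stretch of the path in which the bonds change lies behind, the electronic energy at B3LYP-D3(BJ)/def2-SVP in the gas phase has come to 41.9 kcal/mol below the complex of the two partners; C5-C6 measures 1.51 Å (bond order 1.00), N7-C1 measures 1.58 Å (1.00).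

At 98% of that stretch the path is not yet at its end: the energy there lies 8.0 kcal/mol above the minimum at the product end of the path. For the whole step, the calculation finds a reaction energy between the minima at the two ends of the path, in electronic energy at B3LYP-D3(BJ)/def2-SVP in the gas phase that comes to -49.9 kcal/mol.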